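In `C1CC12[CH:9]=[CH:7][CH:6]=[CH:2]2.C/[N:5]=[CH:1]/c1ccoc1>>C[N:5]1[C@H:2]2C3(CC3)[C@H:9]([CH:7]=[CH:6]2)[C@H:1]1c1ccoc1`, the ring carbons C2 and C9 each stand next to a spiro carbon that carries a cyclopropane ring, while C1 of the imine carries a furan ring and N5 a methyl group. As drawn, from left to right, this step is a hetero-Diels-Alder reaction of a diene with a heterodienophile. C9-C1 and C2-N5 form. C1-N5, C9-C7 and C6-C2 drop to single bonds, and C7-C6 rises to a double bond. At the exo transition state the reacting atoms form a ring of six atoms.

From these structures the forecaster reasoned that the nitrogen lone pair would make the imine a poor acceptor. Neither the methyl group nor the furan ring was expected to withdraw electrons strongly. A weak orbital match should then give a barrier above that of an activated dienophile. The locked s-cis geometry of the diene should keep the barrier from being extreme. The forecaster thought the spiro-cyclopropane too remote from the forming bonds to change much, but was mistaken in calling it remote, as its spiro carbon is bonded directly to both C2 and C9. For the energy of reaction, the forecaster reasoned that two pi bonds would become two sigma bonds. It judged the new carbon-nitrogen single bond less rewarding than a carbon-carbon one. The imine was also expected to lose its conjugation with the furan ring. The step should thus be clearly downhill, though less so than an all-carbon case.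

The level is ωB97M-V/def2-TZVP//B3LYP-D3(BJ)/def2-SVP in the gas phase, the energies are given in electronic energy and a barrier is counted from the separated molecules, unless something else is named. For this saddle point the calculation gives a barrier of 26.6 kcal/mol at ωB97M-V/def2-TZVP//B3LYP-D3(BJ)/def2-SVP in the gas phase, in electronic energy, above the separated molecules. The blind forecast of 30.0 kcal/mol for the barrier in electronic energy above the separated molecules at ωB97M-V/def2-TZVP//B3LYP-D3(BJ)/def2-SVP in the gas phase proved 3.4 kcal/mol too high.

With zero-point energy the figure is a barrier of 28.1 kcal/mol at ωB97M-V/def2-TZVP//B3LYP-D3(BJ)/def2-SVP in the gas phase, in electronic energy with zero-point energy, above the separated molecules. Enthalpy gives a barrier of 27.3 kcal/mol at ωB97M-V/def2-TZVP//B3LYP-D3(BJ)/def2-SVP in the gas phase, in enthalpy, above the separated molecules. Free energy with harmonic modes comes to a barrier of 41.7 kcal/mol at ωB97M-V/def2-TZVP//B3LYP-D3(BJ)/def2-SVP in the gas phase, in free energy (harmonic, 1 atm), above the separated molecules. Treating the low modes after Grimme yields a barrier of 42.2 kcal/mol at ωB97M-V/def2-TZVP//B3LYP-D3(BJ)/def2-SVP in the gas phase, in free energy (low modes after Grimme, 1 atm), above the separated molecules. The standard state is the reference to which a free energy is tied: a fixed pressure for an ideal gas, or a fixed molar concentration for dissolved species. The change of standard state leads to a barrier of 39.8 kcal/mol at ωB97M-V/def2-TZVP//B3LYP-D3(BJ)/def2-SVP in the gas phase, in free energy (harmonic, 1 M), above the separated molecules. With the Grimme treatment it leads to a barrier of 40.3 kcal/mol at ωB97M-V/def2-TZVP//B3LYP-D3(BJ)/def2-SVP in the gas phase, in free energy (low modes after Grimme, 1 M), above the separated molecules.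

The geometries can stay while the level changes. With the saddle point and the minima on both sides kept as optimised at B3LYP-D3(BJ)/def2-SVP, the barrier in electronic energy above the separated molecules in the gas phase comes to 22.2 kcal/mol at B3LYP-D3(BJ)/def2-SVP, 22.5 kcal/mol at B3LYP-D3(BJ)/6-31G(d), 27.5 kcal/mol at B3LYP-D3(BJ)/def2-TZVP, 27.1 kcal/mol at ωB97X-D/6-311+G(d,p) and 26.6 kcal/mol at ωB97M-V/def2-TZVP. Against the level of the geometries, from B3LYP-D3(BJ)/def2-SVP to B3LYP-D3(BJ)/6-31G(d)//B3LYP-D3(BJ)/def2-SVP the barrier, counted from the separated molecules, moves by 0.3 kcal/mol: the two values count as about the same; both barriers are in electronic energy in the gas phase. With the triple-zeta basis, from B3LYP-D3(BJ)/def2-SVP to B3LYP-D3(BJ)/def2-TZVP//B3LYP-D3(BJ)/def2-SVP the barrier, counted from the separated molecules, rises by 5.3 kcal/mol; both barriers are in electronic energy in the gas phase. The other range-separated functional behaves likewise: from B3LYP-D3(BJ)/def2-SVP to ωB97X-D/6-311+G(d,p)//B3LYP-D3(BJ)/def2-SVP the barrier, counted from the separated molecules, rises by 4.9 kcal/mol; both barriers are in electronic energy in the gas phase.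

Continuum solvent models come last. The barrier, counted from the separated molecules, rises by 1.5 kcal/mol on the way from the gas phase into a conductor-like polarizable continuum model of toluene, at B3LYP-D3(BJ)/def2-SVP, in electronic energy, and the barrier, counted from the separated molecules, rises by 2.2 kcal/mol on the way from the gas phase into the SMD (solvation model based on density) continuum model of toluene, at B3LYP-D3(BJ)/def2-SVP, in electronic energy. The barrier, counted from the separated molecules, rises by 2.7 kcal/mol on the way from the gas phase into a conductor-like polarizable continuum model of acetonitrile, at B3LYP-D3(BJ)/def2-SVP, in electronic energy, and the barrier, counted from the separated molecules, rises by 3.2 kcal/mol on the way from the gas phase into the SMD (solvation model based on density) continuum model of acetonitrile, at B3LYP-D3(BJ)/def2-SVP, in electronic energy.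

The step has a -12.6 kcal/mol reaction energy at ωB97M-V/def2-TZVP//B3LYP-D3(BJ)/def2-SVP in the gas phase, in electronic energy, between the separate, relaxed molecules of the two sides. The blind forecast of -22.0 kcal/mol for the reaction energy in electronic energy between the separate, relaxed molecules of the two sides at ωB97M-V/def2-TZVP//B3LYP-D3(BJ)/def2-SVP in the gas phase proved 9.4 kcal/mol too low. The path shows a -7.7 kcal/mol reaction energy at ωB97M-V/def2-TZVP//B3LYP-D3(BJ)/def2-SVP in the gas phase, in electronic energy, between the minima at the two ends of the path. The same path yields a -3.3 kcal/mol reaction energy at B3LYP-D3(BJ)/def2-SVP in the gas phase, in electronic energy, between the minima at the two ends of the path.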